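Two bonds have to be made in `C[N:4]=[N+:5]=[N-:1].c1ccc([N:3]=[C:8]=[S:2])cc1>>C[n:4]1[n:5][n:1][s:2]/[c:8]1=[N:3]\c1ccccc1`: N4-C8 and N1-S2. No bond breaks outright in the drawing. C8-S2 drops to a single bond, and N4-N5 drops to a single bond. The methyl group stands on N4 and the phenyl group on N3. The drawn product has a ring of five atoms, N4, N5, N1, S2 and C8, and N3 stays outside that ring as a doubly bonded neighbour of C8.

As drawn, from left to right, this step is a 1,3-dipolar cycloaddition of an organic azide to an isothiocyanate. This way round at the carbon-sulfur double bond is one of several ways in which these two partners could add: at either double bond of the isothiocyanate group, and either way round at each; calculation alone does not settle which way such partners take in an experiment.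

Where was the geometry found? The saddle point and the minima on both sides were optimised at B3LYP-D3(BJ)/def2-SVP, and every other level below is a single point on those geometries. At the saddle point, five of the six labelled atoms form a ring, and a bond that changes only in its computed order, C8-N3, lies outside it.

Three questions are open. How high is the barrier at each level? What does each level give for the reaction energy? How far does each barrier stand from the one at the geometry's own level?

Take the barrier. For all that comes, read every energy as electronic energy at B3LYP-D3(BJ)/def2-SVP in the gas phase unless the sentence names something else, and every barrier as measured from the separated molecules. On these structures the calculation finds a barrier of 15.2 kcal/mol at B3LYP-D3(BJ)/def2-SVP in the gas phase, in electronic energy, above the separated molecules. A first single point shows a barrier of 21.9 kcal/mol at B3LYP/def2-SVP//B3LYP-D3(BJ)/def2-SVP in the gas phase, in electronic energy, above the separated molecules. The next method in line brings a barrier of 17.8 kcal/mol at M06-2X/6-31G(d)//B3LYP-D3(BJ)/def2-SVP in the gas phase, in electronic energy, above the separated molecules. A third method has a barrier of 18.0 kcal/mol at ωB97X-D/def2-SVP//B3LYP-D3(BJ)/def2-SVP in the gas phase, in electronic energy, above the separated molecules. That same method on another basis set comes to a barrier of 23.0 kcal/mol at ωB97X-D/def2-TZVP//B3LYP-D3(BJ)/def2-SVP in the gas phase, in electronic energy, above the separated molecules.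

What of the two ends of the path, the separate reactants and the product? Here the optimised structures carry a -16.9 kcal/mol reaction energy at B3LYP-D3(BJ)/def2-SVP in the gas phase, in electronic energy, between the separate, relaxed molecules of the two sides. The first single point has a -9.3 kcal/mol reaction energy at B3LYP/def2-SVP//B3LYP-D3(BJ)/def2-SVP in the gas phase, in electronic energy, between the separate, relaxed molecules of the two sides. The second brings a -22.4 kcal/mol reaction energy at M06-2X/6-31G(d)//B3LYP-D3(BJ)/def2-SVP in the gas phase, in electronic energy, between the separate, relaxed molecules of the two sides. The third shows a -20.0 kcal/mol reaction energy at ωB97X-D/def2-SVP//B3LYP-D3(BJ)/def2-SVP in the gas phase, in electronic energy, between the separate, relaxed molecules of the two sides. The fourth, on the other basis set, comes to a -18.1 kcal/mol reaction energy at ωB97X-D/def2-TZVP//B3LYP-D3(BJ)/def2-SVP in the gas phase, in electronic energy, between the separate, relaxed molecules of the two sides.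

That leaves the distance of each barrier from the geometry's own level, taken in the same order. Begin with the first single point: going from B3LYP-D3(BJ)/def2-SVP to B3LYP/def2-SVP//B3LYP-D3(BJ)/def2-SVP, in electronic energy in the gas phase, raises the barrier, counted from the separated molecules, by 6.7 kcal/mol. For the second, going from B3LYP-D3(BJ)/def2-SVP to M06-2X/6-31G(d)//B3LYP-D3(BJ)/def2-SVP, in electronic energy in the gas phase, raises the barrier, counted from the separated molecules, by 2.6 kcal/mol. Then, for the third, going from B3LYP-D3(BJ)/def2-SVP to ωB97X-D/def2-SVP//B3LYP-D3(BJ)/def2-SVP, in electronic energy in the gas phase, raises the barrier, counted from the separated molecules, by 2.8 kcal/mol. The fourth closes the series, and here going from B3LYP-D3(BJ)/def2-SVP to ωB97X-D/def2-TZVP//B3LYP-D3(BJ)/def2-SVP, in electronic energy in the gas phase, raises the barrier, counted from the separated molecules, by 7.8 kcal/mol.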